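What has to be made and broken in `CC(=O)O[C:7]1=[C:5](C)[CH2:3]C[CH2:1]1>>CC(=O)O[C:7]1=[CH:1]C[CH:3]=[C:5]1C.[H][H]`? H3-H1 forms, H3-C3 breaks and C1-H1 breaks. Read off the drawing, C3-C5 rises to a double bond, C7-C1 rises to a double bond and C5-C7 drops to a single bond. The step drawn here, read from left to right, is a loss of dihydrogen from a five-membered ring (a 1,4-elimination across the ring).

How high is the saddle point between these two ends? That question is empty until two further things are known: what kind of energy is meant, and where the count starts. Does the number move when the kind of energy changes? Does it move when the zero changes? A careful reader asks for the convention first. The setting, unless another is named: electronic energy, ωB97M-V/def2-TZVP//B3LYP-D3(BJ)/def2-SVP, the gas phase, with a barrier measured from the reactant at its lowest located minimum.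

On that footing the calculation finds a barrier of 66.7 kcal/mol at ωB97M-V/def2-TZVP//B3LYP-D3(BJ)/def2-SVP in the gas phase, in electronic energy, above the reactant at its lowest located minimum. This is the bare figure, for nuclei at rest. What do the vibrations of the two structures do to it? With zero-point energy, the same saddle point carries a barrier of 61.4 kcal/mol at ωB97M-V/def2-TZVP//B3LYP-D3(BJ)/def2-SVP in the gas phase, in electronic energy with zero-point energy, above the reactant at its lowest located minimum.

The next quantity needs a definition before its number can be trusted. It is the heat taken up at constant pressure in going from the reactant to the transition state. For this step the computed value is a barrier of 61.2 kcal/mol at ωB97M-V/def2-TZVP//B3LYP-D3(BJ)/def2-SVP in the gas phase, in enthalpy, above the reactant at its lowest located minimum.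

The next figure demands two further decisions, and a number quoted with neither of them stated cannot be checked. One decision concerns the low modes, the other the standard state. Take the plain harmonic treatment first, which gives a barrier of 60.9 kcal/mol at ωB97M-V/def2-TZVP//B3LYP-D3(BJ)/def2-SVP in the gas phase, in free energy (harmonic, 1 atm), above the reactant at its lowest located minimum. Change the standard state and the calculation has a barrier of 60.9 kcal/mol at ωB97M-V/def2-TZVP//B3LYP-D3(BJ)/def2-SVP in the gas phase, in free energy (harmonic, 1 M), above the reactant at its lowest located minimum. Now turn to the low modes: the treatment after Grimme brings a barrier of 61.5 kcal/mol at ωB97M-V/def2-TZVP//B3LYP-D3(BJ)/def2-SVP in the gas phase, in free energy (low modes after Grimme, 1 atm), above the reactant at its lowest located minimum. With the standard state changed again, there stands a barrier of 61.5 kcal/mol at ωB97M-V/def2-TZVP//B3LYP-D3(BJ)/def2-SVP in the gas phase, in free energy (low modes after Grimme, 1 M), above the reactant at its lowest located minimum.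

Where, then, does the count begin? The reactant is one molecule, so no second partner enters this step. The minimum at the reactant end of the path is a starting point of its own, and from it the calculation has a barrier of 66.7 kcal/mol at ωB97M-V/def2-TZVP//B3LYP-D3(BJ)/def2-SVP in the gas phase, in electronic energy, above the minimum at the reactant end of the path.

One thing remains to be asked: at what energy do `CC(=O)OC1=CCC=C1C` and `[H][H]` arrive? The path ends with a 31.4 kcal/mol reaction energy at B3LYP-D3(BJ)/def2-SVP in the gas phase, in electronic energy, between the minima at the two ends of the path. The step carries a 32.2 kcal/mol reaction energy at ωB97M-V/def2-TZVP//B3LYP-D3(BJ)/def2-SVP in the gas phase, in electronic energy, between the minima at the two ends of the path.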